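Notes to self on `C=[C:4]=[N:7][C:5](N)(O)[C:6](C)=O>>C=[C:4](/[N:7]=[C:5](\N)O)[C:6](C)=O`. The forecaster's first thought on seeing the structures was that the acetyl group should walk across the nitrogen. As drawn, the reactant `C=[C:4]=[N:7][C:5](N)(O)[C:6](C)=O` has C5 carrying an amino group, a hydroxyl group, the acetyl carbon C6 and N7. N7 is joined to C4, the middle carbon of the cumulated unit. In the product `C=[C:4](/[N:7]=[C:5](\N)O)[C:6](C)=O` the acetyl carbon sits on C4. So C5-C6 breaks and C6-C4 forms. C5-N7 rises to a double bond, and C4-N7 drops to a single bond. The reacting atoms C4, N7, C5 and C6 make a ring of four atoms at the transition state.

Now the reasoning toward the barrier. The forecaster reasoned that the carbonyl on C6 would give that carbon a low acceptor orbital, so that an acyl group should migrate more readily than an alkyl group would. It reasoned that the two heteroatom lone pairs on C5 should stabilise that carbon as C5-C6 stretches. The forecaster thought that C4 would be electrophilic and would bend cheaply to take up C6. Against that, the forecaster argued that a four-centre ring should cost energy, since neither carbon-carbon bond would be strong in it. From this balance the forecaster expected a barrier that could still be crossed.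

Then the look of the transition state. The forecaster expected an energy release to pull the saddle point toward the reactant side. It reasoned that the support at C5 should let the breaking bond stretch a good way. The guess that counts was a central transition state, with the forming bond expected to be the longer of the two.

On to the calculation, geometry to begin with. For reference, the optimised reactant has C5-C6 at 1.56 Å at the reactant end of the path. At the saddle point the breaking bond shows up as C5-C6 at 2.00 Å at the transition state. For this stretch, the forecast of 1.95 Å for C5-C6 came out 0.05 Å too short, which counts as a hit. The new bond stands as C6-C4 at 2.02 Å, on its way to C6-C4 at 1.52 Å at the product end of the path. The blind forecast of 2.15 Å for C6-C4 at the transition state came out 0.13 Å too long, which counts as a hit.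

How far have the bonds come? A convention to note down: charges are IAO charges and bond orders are Wiberg bond orders in the IAO basis, at B3LYP-D3(BJ)/def2-SVP. The two carbon-carbon contacts carry a bond order of 0.39 for C6-C4 at the transition state and a bond order of 0.38 for C5-C6. The two bonds to nitrogen have a bond order of 1.18 for C5-N7 and a bond order of 1.46 for C4-N7. In terms of progress, C6-C4 stands at 39% of its change in bond order, and C5-C6 stands at 57% of its change in bond order. Also worth keeping: on average the two forming and breaking bonds stand at 48% of their change in bond order. Regarding where the saddle point lies, the blind forecast that the transition state would be central holds: the saddle point is central. On the course of the path, the path runs in one stage.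

One look at charges for my own reference. The cumulene carbon goes from C4 with a charge of 0.21 e at the reactant end of the path to C4 with a charge of 0.05 e at the transition state. The migrating carbon goes from C6 with a charge of 0.37 e at the reactant end of the path to C6 with a charge of 0.35 e at the transition state.

Energies come at the end. The convention: the level is ωB97M-V/def2-TZVP//B3LYP-D3(BJ)/def2-SVP in the gas phase and the energies are given in electronic energy, unless something else is named; a barrier is counted from the minimum at the reactant end of the path. From reactant to product the computed change is a -26.2 kcal/mol reaction energy in electronic energy between the minima at the two ends of the path at ωB97M-V/def2-TZVP//B3LYP-D3(BJ)/def2-SVP in the gas phase. For the climb, two other functionals are worth writing down. One yields a 67.0 kcal/mol barrier in electronic energy above the minimum at the reactant end of the path at B3LYP-D3(BJ)/def2-SVP in the gas phase. Another yields a 73.3 kcal/mol barrier in electronic energy above the minimum at the reactant end of the path at M06-2X/def2-TZVP//B3LYP-D3(BJ)/def2-SVP in the gas phase. The reference value is a 74.1 kcal/mol barrier in electronic energy above the minimum at the reactant end of the path at ωB97M-V/def2-TZVP//B3LYP-D3(BJ)/def2-SVP in the gas phase. As to the height, the blind forecast of 32.0 kcal/mol for the barrier in electronic energy above the minimum at the reactant end of the path at ωB97M-V/def2-TZVP//B3LYP-D3(BJ)/def2-SVP in the gas phase came out 42.1 kcal/mol too low.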